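What could the forecaster see? It saw the structures, the bonds that change, the level and the medium. It saw no number from the calculation. I start where it started, with the drawing: `C/C=[C:4](/N)[C:8](C)(O)[C-:5]=[NH2+:1]>>C/C=[C:4](N)\[C:5]([NH2:1])=[C:8](/C)O`.

I read the left side first. C8 carries a methyl group, a hydroxyl group, C4 and C5. C5 carries a formal negative charge and is doubly bonded to N1, which carries a formal positive charge. C4 is a doubly bonded carbon with an amino group on it. Now the right side. C4 sits on C5, and C5 is doubly bonded to C8, which keeps its methyl and hydroxyl groups. I commit to the bookkeeping: C8-C4 breaks, C5-C4 forms, C5-N1 drops to a single bond, and C5-C8 rises to a double bond.

That much anyone can read off. Now I retell the forecaster's reasoning. The forecaster reasoned that C4 would walk from C8 to C5 as the carbon of a vinyl group. That walk would pass through a three-membered bridge, with C4 bonded partly to both carbons at once. The forecaster assumed that C5 and N1 would act as an amino-substituted carbene centre, with C5 short of electrons. It reasoned that the vinyl pi system would bridge the two carbons and spread charge. The amino group on C4 should make that pi system still more willing to give electrons to C5. The hydroxyl group on C8 should ease the departure of C4. It reasoned that the amino group on C5 would weaken the pull of that carbon and keep the barrier from vanishing. The forecaster judged that the helping effects would outweigh the opposing one and committed to a figure for the barrier.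

One more line of thought concerned the shape of the saddle point. The forecaster concluded that the product would be neutral, conjugated and much lower in energy than the reactant. The forecaster inferred that such a downhill step would have an early transition state. The breaking bond C8-C4 should then be only somewhat stretched, and the new C5-C4 contact should still be long.

I leave the forecast here and go to the calculation. The path has a single stage.

The height comes next. Barriers are counted from the minimum at the reactant end of the path; unless something else is named they are given in electronic energy, in the gas phase, at ωB97M-V/def2-TZVP//B3LYP-D3(BJ)/def2-SVP. Keeping the structures of the saddle point and of the minima on both sides as B3LYP-D3(BJ)/def2-SVP gave them, the barrier in electronic energy above the minimum at the reactant end of the path in the gas phase is 26.8 kcal/mol at B3LYP-D3(BJ)/def2-SVP, 27.1 kcal/mol at M06-2X/def2-TZVP and 29.0 kcal/mol at ωB97M-V/def2-TZVP. The blind forecast of 18.0 kcal/mol for the barrier in electronic energy above the minimum at the reactant end of the path at ωB97M-V/def2-TZVP//B3LYP-D3(BJ)/def2-SVP in the gas phase was 11.0 kcal/mol too low. I also write down a reaction energy of -34.3 kcal/mol in electronic energy between the minima at the two ends of the path at ωB97M-V/def2-TZVP//B3LYP-D3(BJ)/def2-SVP in the gas phase.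

Next, the bond leaving C8. The calculation starts this bond at a C8-C4 distance of 1.55 Å at the reactant end of the path and brings it to a C8-C4 distance of 1.81 Å at the transition state. The forecast of 1.85 Å for C8-C4 was 0.04 Å too long, which counts as a hit.

Now the new bond. Its computed lengths are a C5-C4 distance of 1.48 Å at the product end of the path and a C5-C4 distance of 1.75 Å at the transition state. The forecast of 2.05 Å for C5-C4 was 0.30 Å too long. Side by side, C8-C4 at the transition state, 1.81 Å, is longer than C5-C4, 1.75 Å.

Lengths alone leave me short of a full account, so I turn to electrons. Bond orders are Wiberg bond orders in the IAO basis and charges are IAO charges, at B3LYP-D3(BJ)/def2-SVP. I take the three carbons one at a time. C5 shows a charge of -0.18 e on C5 at the reactant end of the path and a charge of -0.17 e on C5 at the transition state. C4 shows a charge of 0.08 e on C4 at the reactant end of the path and a charge of 0.11 e on C4 at the transition state. C8 shows a charge of 0.20 e on C8 at the reactant end of the path and a charge of 0.24 e on C8 at the transition state.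

Then the four bonds. The two bonds at C4 show a C5-C4 bond order of 0.57 and a C8-C4 bond order of 0.52. The two bonds at C5 that change their order show a C5-N1 bond order of 1.27 and a C5-C8 bond order of 1.25. C5-C4 has covered 55% of the way to its product bond order, and C8-C4 has covered 45% of the way to its product bond order. On average the two forming and breaking bonds stand at 50% of their change in bond order. The calculation adds a synchronicity of 0.90 at the transition state. The blind forecast that the transition state would be early does not hold: this is a central transition state.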